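On seeing `COC(=O)c1cc[c:2]([N:5]=[N+:4]=[N-:9])[n:6]n1>>COC(=O)c1cc[c:2]2[n:5][n:4][n:9][n:6]2n1`, the forecaster pictured the open azide bending round onto the ring nitrogen beside the carbon that bears it. Let us walk along the drawing on the board. N5 is attached to C2, N4 is the central azide nitrogen, and N9 is the terminal azide nitrogen. N6 is the ring nitrogen joined to C2, and the ester group stands on the ring carbon across from C2. When N9 joins N6, the atoms C2, N5, N4, N9 and N6 make a five-membered ring fused to the six-membered ring. The step drawn here, read from left to right, is an azide-tetrazole ring closure. The drawn bond that forms is N6-N9, and we also keep an eye on C2-N5 and N4-N9.

So much for the drawing; here is what somebody who has only these structures would make of them. The forecaster argued that the azide should already lie close to N6. The forecaster reasoned that the main cost should be the bending of the azide and the push of N9 toward N6. The ester group was thought to raise the barrier somewhat. The forecaster judged the overall energy change to be small, so the transition state should sit around the middle of the path. The forming bond should then still be stretched well beyond the final single bond. The forecaster concluded with a figure for the barrier and a figure for the N6-N9 distance, and it expected the transition state to be central.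

Now we turn to the calculation. Let us agree on how we count: barriers are counted from the minimum at the reactant end of the path; unless something else is named they are given in electronic energy, in the gas phase, at ωB97X-D/def2-TZVP//B3LYP-D3(BJ)/def2-SVP. How high is the climb from the open azide? The calculation gives a 20.6 kcal/mol barrier in electronic energy above the minimum at the reactant end of the path at ωB97X-D/def2-TZVP//B3LYP-D3(BJ)/def2-SVP in the gas phase. The blind forecast of 21.0 kcal/mol for the barrier in electronic energy above the minimum at the reactant end of the path at ωB97X-D/def2-TZVP//B3LYP-D3(BJ)/def2-SVP in the gas phase lies 0.4 kcal/mol over the calculated value and counts as a hit.

Next we look at the two atoms that meet. The optimised structure has an N6-N9 distance of 2.10 Å at the transition state. The forecast of 1.90 Å for N6-N9 is 0.20 Å shorter than the calculated value. In the closed ring the new bond stands at an N6-N9 distance of 1.35 Å at the product end of the path. For the step as a whole we write down a -7.5 kcal/mol reaction energy in electronic energy between the minima at the two ends of the path at ωB97X-D/def2-TZVP//B3LYP-D3(BJ)/def2-SVP in the gas phase. At this level the step runs further downhill than the forecaster's guess of a small energy change would suggest.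

Now we ask how far the bonds have come by the top of the climb, and for that we need our measures: bond orders are Wiberg bond orders in the IAO basis and charges are IAO charges, at B3LYP-D3(BJ)/def2-SVP. On the ring nitrogen we chalk up -0.20 e on N6 at the reactant end of the path beside -0.11 e on N6 at the transition state. On the azide end we chalk up -0.10 e on N9 at the reactant end of the path beside -0.03 e on N9 at the transition state. The three bonds we are watching stand at a bond order of 0.35 for N6-N9, a bond order of 1.21 for C2-N5 and a bond order of 2.20 for N4-N9. N6-N9 stands at 27% of its change in bond order. Along the path the bonds change in one stage. As for the look of the transition state, the blind forecast that the transition state would be central does not hold: this is an early transition state.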